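In `C[C@@H:4]1[O:9][CH:1]=[C:6]1c1ccncc1>>C/[CH:4]=[C:6](\c1ccncc1)[CH:1]=[O:9]`, C4 carries a methyl group and one hydrogen, C6 carries a pyridine ring, joined through the ring carbon opposite its nitrogen, and C1 carries one hydrogen. O9 carries nothing beyond its two ring bonds. The left-hand structure holds a four-membered ring of one oxygen and three carbons, and it bears no formal charge. Going round this ring, C4 is singly bonded to O9, O9 singly to C1, C1 doubly to C6, and C6 singly to C4. C4 is the one stereocentre as drawn.

Which bonds must change to reach the right-hand structure? That structure has no link between O9 and C4, so O9-C4 breaks. O9 then stands on C1 alone, and O9-C1 rises to a double bond. C1 is now an aldehyde carbon. C6-C4 rises to a double bond, and C1-C6 drops to a single bond. One bond breaks and none forms: every bond on the right joins atoms that are already joined on the left.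

What stays untouched? The methyl group stays on C4, the pyridine ring stays on C6, and each hydrogen stays on its carbon. The atom count is the same on both sides, so the step is an isomerisation. Read along the open chain on the right, the atoms run O9, C1, C6, C4, with double bonds at both ends and a single bond in the middle. C4 is a doubly bonded carbon there, and the stereocentre is gone.

No structure was relaxed in a solvent: each number there rests on single points at the gas-phase geometries and is set against the gas phase; energies are electronic, at B3LYP-D3(BJ)/def2-SVP, the barrier counted from the minimum at the reactant end of the path; 0.5 kcal/mol or less counts as about the same.

The calculation gives the ring opening a barrier of 23.1 kcal/mol in the gas phase.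

With the conductor-like model, acetonitrile lowers the barrier by 1.7 kcal/mol; toluene lowers it by 0.9 kcal/mol.

With SMD, acetonitrile lowers the barrier by 1.6 kcal/mol; toluene lowers it by 0.8 kcal/mol.

Which of the two continuum models is used, the conductor-like one or SMD, moves the barrier by no more than 0.5 kcal/mol for either solvent.

By charge is meant the IAO charge.

The labelled atoms are C1, C4, C6 and O9, the atoms of the reactant's ring as drawn, and the bonds that change at them are O9-C4, which breaks, O9-C1 and C6-C4, which each rise to a double bond, and C1-C6, which drops to a single bond.

The labelled atoms bear 0.17 e more charge, whatever its sign, at the transition state than at the reactant end of the path.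

Of every 100 steps computed alike whose labelled atoms bear over 0.10 e more charge, signs aside, at the transition state, acetonitrile in the conductor-like model lowers the barrier in 64, leaves it about the same in 21 and raises it in 15: this step is one of the 64 with the lower barrier; in SMD acetonitrile lowers this step's barrier.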